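A: In `CC(=O)O[C:1]1=[C:4](C)[CH2:9][O:2][C:6](=O)[CH2:3]1>>CC(=O)O[C:1]([C:4](C)=[CH2:9])=[CH2:3].O=[C:6]=[O:2]` the bonds to break are C3-C6 and C9-O2. C3-C1 rises to a double bond, C4-C9 rises to a double bond and O2-C6 rises to a double bond, while C1-C4 drops to a single bond.

B: The six-membered ring opens at two places, then. C6 leaves with O2 and its carbonyl oxygen, and the acetate group stays on C1, the methyl group on C4. C3 and C9 become the two methylene ends of the new chain.

A: As drawn, from left to right, this step is a retro-hetero-Diels-Alder loss of carbon dioxide from a 3,6-dihydro-2-pyranone to a diene.

B: Where do the geometries come from?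

A: The saddle point and the minima on both sides were optimised at B3LYP-D3(BJ)/def2-SVP, in the gas phase. Every other level is a single point on those geometries.

B: What is open, then? How high does the saddle point stand above the reactant at each level, and how far do the numbers differ from one level to the next?

A: Some ground comes first: unless something else is named, an energy here is an electronic energy at B3LYP-D3(BJ)/def2-SVP in the gas phase, and a barrier is counted from the reactant at its lowest located minimum. The step carries a barrier in electronic energy above the reactant at its lowest located minimum at B3LYP-D3(BJ)/def2-SVP in the gas phase that comes to 39.4 kcal/mol.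

B: And with the basis set swapped?

A: That brings a barrier in electronic energy above the reactant at its lowest located minimum at B3LYP-D3(BJ)/6-31G(d)//B3LYP-D3(BJ)/def2-SVP in the gas phase that comes to 38.3 kcal/mol.

B: The next method, on that same basis set?

A: That pairing brings a barrier in electronic energy above the reactant at its lowest located minimum at M06-2X/6-31G(d)//B3LYP-D3(BJ)/def2-SVP in the gas phase that comes to 48.0 kcal/mol.

B: And the same method with the other basis set?

A: There the step shows a barrier in electronic energy above the reactant at its lowest located minimum at M06-2X/6-311+G(d,p)//B3LYP-D3(BJ)/def2-SVP in the gas phase that comes to 44.9 kcal/mol.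

B: The last method?

A: It gives a barrier in electronic energy above the reactant at its lowest located minimum at ωB97X-D/6-311+G(d,p)//B3LYP-D3(BJ)/def2-SVP in the gas phase that comes to 42.4 kcal/mol.

B: What of the two sides of the reaction, taken in the same order?

A: The calculation gives a reaction energy in electronic energy between the separate, relaxed molecules of the two sides at B3LYP-D3(BJ)/def2-SVP in the gas phase that comes to 4.3 kcal/mol. Swapping the basis set brings a reaction energy in electronic energy between the separate, relaxed molecules of the two sides at B3LYP-D3(BJ)/6-31G(d)//B3LYP-D3(BJ)/def2-SVP in the gas phase that comes to 5.1 kcal/mol.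

B: And the other two methods?

A: The next one shows a reaction energy in electronic energy between the separate, relaxed molecules of the two sides at M06-2X/6-31G(d)//B3LYP-D3(BJ)/def2-SVP in the gas phase that comes to 9.1 kcal/mol, and with its other basis set a reaction energy in electronic energy between the separate, relaxed molecules of the two sides at M06-2X/6-311+G(d,p)//B3LYP-D3(BJ)/def2-SVP in the gas phase that comes to 3.1 kcal/mol. The last one shows a reaction energy in electronic energy between the separate, relaxed molecules of the two sides at ωB97X-D/6-311+G(d,p)//B3LYP-D3(BJ)/def2-SVP in the gas phase that comes to 2.0 kcal/mol.

B: Back to the barriers. How far does each stand from the value at the geometry's own level? Keep the same order.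

A: Set against B3LYP-D3(BJ)/def2-SVP, M06-2X/6-31G(d)//B3LYP-D3(BJ)/def2-SVP raises the barrier, counted from the reactant at its lowest located minimum, by 8.7 kcal/mol, both in electronic energy in the gas phase.

B: And with the other basis set?

A: Set against B3LYP-D3(BJ)/def2-SVP, M06-2X/6-311+G(d,p)//B3LYP-D3(BJ)/def2-SVP raises the barrier, counted from the reactant at its lowest located minimum, by 5.6 kcal/mol, both in electronic energy in the gas phase.

B: The last one?

A: Set against B3LYP-D3(BJ)/def2-SVP, ωB97X-D/6-311+G(d,p)//B3LYP-D3(BJ)/def2-SVP raises the barrier, counted from the reactant at its lowest located minimum, by 3.0 kcal/mol, both in electronic energy in the gas phase.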